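How high is the barrier of this step, when the same saddle point seems to be quoted as several different numbers?

Start with the drawing: `Clc1ccc([CH:2]=[N+:1]=[N-:5])cc1.COC(OC)[C:8]#[CH:7]>>COC(OC)[C:8]1=[CH:7][C@@H:2](c2ccc(Cl)cc2)[N:1]=[N:5]1`. C2 carries the chlorophenyl ring and one hydrogen, and it is bonded to N1, which is bonded to N5. C7 is the alkyne end with one hydrogen, and C8 carries a carbon with two methoxy groups. Bonds C2-C7 and N5-C8 form. The product ring holds five atoms: C2, C7, C8, N5 and N1.

As drawn, from left to right, this step is a 1,3-dipolar cycloaddition of a diazo compound to an alkyne.

The forecaster reasoned from the structures alone that the group on C8 would be a weak acceptor and would do little for the barrier. It also expected the chlorophenyl ring to stabilise the diazo reactant and raise the barrier slightly. For the driving force, the forecaster reasoned that two pi bonds would become two sigma bonds, which should make the step strongly exothermic. It expected the lost conjugation of the aryl diazo compound to trim that somewhat.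

Now for the numbers. Throughout, the level is ωB97M-V/def2-TZVP//B3LYP-D3(BJ)/def2-SVP in the gas phase, the energies are given in electronic energy and a barrier is counted from the separated molecules, unless something else is named. The calculation gives a barrier of 14.7 kcal/mol in electronic energy above the separated molecules at ωB97M-V/def2-TZVP//B3LYP-D3(BJ)/def2-SVP in the gas phase. The blind forecast of 17.5 kcal/mol for the barrier in electronic energy above the separated molecules at ωB97M-V/def2-TZVP//B3LYP-D3(BJ)/def2-SVP in the gas phase lies 2.8 kcal/mol over the calculated value.

Let us go from one kind of energy to the next. The first correction brings a barrier of 15.4 kcal/mol in electronic energy with zero-point energy above the separated molecules at ωB97M-V/def2-TZVP//B3LYP-D3(BJ)/def2-SVP in the gas phase. Next comes a barrier of 15.2 kcal/mol in enthalpy above the separated molecules at ωB97M-V/def2-TZVP//B3LYP-D3(BJ)/def2-SVP in the gas phase. The step to free energy gives a barrier of 27.6 kcal/mol in free energy (harmonic, 1 atm) above the separated molecules at ωB97M-V/def2-TZVP//B3LYP-D3(BJ)/def2-SVP in the gas phase. A separate treatment of the low modes brings a barrier of 29.2 kcal/mol in free energy (low modes after Grimme, 1 atm) above the separated molecules at ωB97M-V/def2-TZVP//B3LYP-D3(BJ)/def2-SVP in the gas phase.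

One term needs a definition. The standard state of a free energy is the reference at which each species is counted, and for dissolved molecules that reference is a fixed concentration in place of a fixed pressure. With that reference, the harmonic treatment gives a barrier of 25.7 kcal/mol in free energy (harmonic, 1 M) above the separated molecules at ωB97M-V/def2-TZVP//B3LYP-D3(BJ)/def2-SVP in the gas phase. The treatment after Grimme gives a barrier of 27.3 kcal/mol in free energy (low modes after Grimme, 1 M) above the separated molecules at ωB97M-V/def2-TZVP//B3LYP-D3(BJ)/def2-SVP in the gas phase.

Up to here every count has started from the separated molecules. The two partners can also form a complex, and the count can start there. From that complex the saddle point stands at a barrier of 20.4 kcal/mol in electronic energy above the complex of the two partners at ωB97M-V/def2-TZVP//B3LYP-D3(BJ)/def2-SVP in the gas phase. The free-energy counterpart is a barrier of 21.7 kcal/mol in free energy (low modes after Grimme, 1 M) above the complex of the two partners at ωB97M-V/def2-TZVP//B3LYP-D3(BJ)/def2-SVP in the gas phase.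

The gap between the two zeros has a figure of its own. Counted from the complex of the two partners the barrier in electronic energy at B3LYP-D3(BJ)/def2-SVP in the gas phase is 7.6 kcal/mol higher than counted from the separated molecules. The depth of the complex is no sharp number here: in a double-zeta basis close partners borrow each other's basis functions, and that lowers both the complex and the transition state by a few kcal/mol against the separated molecules.

Finally, where does the step lead? The path has a reaction energy that comes to -47.8 kcal/mol in electronic energy between the minima at the two ends of the path at ωB97M-V/def2-TZVP//B3LYP-D3(BJ)/def2-SVP in the gas phase. It also has a reaction energy that comes to -41.8 kcal/mol in electronic energy between the minima at the two ends of the path at B3LYP-D3(BJ)/def2-SVP in the gas phase. The two sides have a reaction energy that comes to -54.6 kcal/mol in electronic energy between the separate, relaxed molecules of the two sides at ωB97M-V/def2-TZVP//B3LYP-D3(BJ)/def2-SVP in the gas phase. The blind forecast of -44.0 kcal/mol for the reaction energy in electronic energy between the separate, relaxed molecules of the two sides at ωB97M-V/def2-TZVP//B3LYP-D3(BJ)/def2-SVP in the gas phase lies 10.6 kcal/mol over the calculated value.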